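Two new bonds are needed in `[N-:7]=[N+:3]=[O:4].C[C:2]#[C:8]c1cccc(C#N)c1>>C[c:2]1[n:7][n:3][o:4][c:8]1-c1cccc(C#N)c1`, and no drawn bond has to break outright: O4-C8 forms at one alkyne carbon and N7-C2 forms at the other. One reactant is nitrous oxide, an open chain of three atoms drawn with two double bonds. Its terminal N7 carries a formal negative charge, the central N3 a formal positive charge, and the terminal O4 no formal charge. The other reactant is an internal alkyne with a triple bond between C2 and C8. Neither alkyne carbon bears a hydrogen, and each carries one substituent. A methyl group sits on C2. A benzene ring sits directly on C8, and that ring has a cyano group in the meta position relative to the alkyne. The central N3 gains no new bond to carbon. O4-N3 drops to a single bond, and C8-C2, triple in the alkyne, becomes a bond of the new ring. The product contains a five-membered ring of O4, N3, N7, C2 and C8, in which C2 bears the methyl group and C8 the cyanophenyl group. For this reaction's class there is a card (a summary in numbers, counted over reactions of one class), made from 39 reactions that we computed ourselves; as drawn, each is a 1,3-dipolar cycloaddition of nitrous oxide to an alkyne; they all pair nitrous oxide with a disubstituted alkyne. A barrier counts from the separated molecules; all energies are electronic, at ωB97M-V/def2-TZVP//B3LYP-D3(BJ)/def2-SVP in the gas phase. On the card the middle eight tenths of the barriers run from 27.3 kcal/mol to 30.2 kcal/mol, around a median of 29.0 kcal/mol. On its own members, one left out at a time, the card's estimate errs by 1.0 kcal/mol on the mean and stays within two kcal/mol for 95% of them. For this reaction the estimate, the median of the other members, is 28.9 kcal/mol. Computed for this reaction itself, the barrier is 30.3 kcal/mol. That lies at the upper edge of the span of the card's middle eight tenths, within 0.1 kcal/mol of that end. The estimate missed by 1.4 kcal/mol, too low; that is larger than the card's mean error of 1.0 kcal/mol. At the saddle point, for O4-C8 the card's middle eight tenths run from 2.12 Å to 2.22 Å, the card's estimate is 2.18 Å, the calculated length 2.19 Å; for N7-C2 the card's middle eight tenths run from 1.98 Å to 2.07 Å, the card's estimate is 2.04 Å, the calculated length 2.01 Å.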